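The reaction as drawn is `c1cnc(n1C)/[CH:6]=[CH:1]/C(=O)/C=C/C=C/c1nccn1C.[cH:5]1o[cH:8][cH:4][cH:7]1>>C(/C([C@H:1]1[C@H:5]2[CH:7]=[CH:4][C@@H:8]([C@@H:6]1c1n(ccn1)C)O2)=O)=C\C=C\c1nccn1C`. In the substrate the carbonyl carbon is bonded to C1, and C1 is double-bonded to C6, which bears a methylimidazole ring. On the other side of the carbonyl runs a chain of two carbon-carbon double bonds that ends in a second such ring. Around the furan ring, C8 and C5 are the carbons bonded to oxygen, and C4 and C7 lie between them. In the product C6-C8 and C1-C5 are new bonds, C1-C6 is a single bond, the oxygen bridges C8 and C5, and C4 and C7 are joined by a double bond. The longer arm of the substrate keeps its double bonds as drawn. Read left to right, the step is a Diels-Alder reaction.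

The forecaster was given the drawings, the bonds that change, the method and what was asked, but no number. The forecaster reasoned that furan would be a poor diene because it would give up aromatic stabilisation. It thought that the ketone would lower the acceptor orbital of the alkene. The forecaster judged this activation moderate with no acid or metal on the carbonyl. The imidazolyl ring at C6 and the acyl group at C1 should each cost some conjugation on pyramidalising. Against this, dispersion contact between furan and the large flat substrate should lower the saddle point. The forecaster assumed that no entropy penalty would enter an electronic energy. From these points the forecaster concluded on one figure for the barrier. For the geometry, the forecaster reasoned that the ketone would polarise the alkene and make C6 the electrophilic end. It reasoned that C8 should therefore bond ahead of the other pair. The forecaster thought that the imidazolyl ring at C6 would temper this difference and would not reverse it. It expected C6-C8 to be short at the saddle point and C1-C5 to be clearly longer.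

The neural network potential OrbMol v2 gave both geometries and energies. The potential stands in for ωB97M-V with def2-TZVPD. Energies and geometries both include a correction from a small network taught on like steps at the potential's target DFT level. Numbers mean gas-phase electronic energy, measured from the separated molecules. The computation finds a 20.4 kcal/mol barrier. The blind forecast of 18.0 kcal/mol for the barrier was 2.4 kcal/mol too low. The step as a whole comes to a -8.0 kcal/mol reaction energy between the separated, relaxed molecules of both sides. The product shows C6-C8 measuring 1.57 Å at the path's end and a C1-C5 distance of 1.57 Å at the path's end. The path was followed from a single initial conformer.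

The saddle point itself comes next. GFN2-xTB yielded charges and Wiberg bond orders. Across the forming bonds stand a C6-C8 bond order of 0.36 at the saddle point and a C1-C5 bond order of 0.38. The alkene unit carries a C1-C6 bond order of 1.38. Inside the furan ring the values are a C8-C4 bond order of 1.31, a C4-C7 bond order of 1.56 and a C7-C5 bond order of 1.28. The same structure has a C6-C8 distance of 2.13 Å at the transition state. The guess of 2.08 Å for C6-C8 was 0.05 Å too short. The other forming bond shows C1-C5 measuring 2.06 Å at the saddle point. The forecast of 2.42 Å for C1-C5 turned out 0.36 Å too long. The guess that C6-C8 would lead did not hold, as C1-C5 is slightly the shorter of the two at this saddle point. The carbonyl group on the alkene lies under the diene (endo), and the other approach is not told here.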